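I start with what is drawn. Here is the cyanomethyl member: `C/[N+:6]([CH2-:3])=[CH:2]/C.C/[CH:9]=[CH:4]\CC#N>>C[N:6]1[CH2:3][C@@H:4](CC#N)[C@@H:9](C)[C@H:2]1C`. The dipole `[CH2-:3]/[N+:6](C)=[CH:2]\C` has a methyl on N6, a methyl on C2 and a methylene end at C3. The alkene `C/[CH:9]=[CH:4]\CC#N` has a methyl on C9 and the cyanomethyl group on C4. The other member takes the alkene `C/[CH:9]=[CH:4]\OC(F)(F)F`, with the trifluoromethoxy group on C4 and a methyl on C9. The dipole stays as it is. Two bonds form, C2-C9 and C3-C4, and a five-membered ring closes. The change sits on an atom that gains a bond. In the cyanomethyl member, a saturated carbon stands between C4 and the cyano group. In the trifluoromethoxy member, an oxygen stands directly on C4.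

What would a forecaster make of that? The forecaster reasoned that the pull of the cyano group reaches the alkene only through the saturated carbon. It reasoned that this alkene would stay a sluggish partner for the dipole. A plain alkoxy oxygen would be expected to donate into the alkene and deactivate it. The forecaster expected the three fluorines to draw the oxygen lone pairs toward themselves. It expected the inductive pull of the oxygen to remain. That alkene should be polarized and poor in electrons at C4. It should suit the nucleophilic C3 end of the dipole. The forecaster expected the trifluoromethoxy member to have the lower barrier, and it guessed a size for the gap.

What follows is electronic energy at ωB97M-V/def2-TZVP on geometries from B3LYP-D3(BJ)/def2-SVP in the gas phase, with each barrier counted from the separated molecules, wherever nothing else is named. The blind forecast that the trifluoromethoxy member would have the lower barrier does not hold: the barrier in electronic energy above the separated molecules at ωB97M-V/def2-TZVP//B3LYP-D3(BJ)/def2-SVP in the gas phase for the cyanomethyl member, 0.9 kcal/mol, is lower than that for the trifluoromethoxy member, 2.6 kcal/mol. As for the size, the blind forecast of 1.5 kcal/mol for the gap by which the trifluoromethoxy member would lie below the other, both barriers taken in electronic energy above the separated molecules at ωB97M-V/def2-TZVP//B3LYP-D3(BJ)/def2-SVP in the gas phase, came out 3.2 kcal/mol too large. I set the two barriers side by side once more. From one member to the other, the barrier in electronic energy above the separated molecules at ωB97M-V/def2-TZVP//B3LYP-D3(BJ)/def2-SVP in the gas phase of the cyanomethyl member lies 1.7 kcal/mol below that of the trifluoromethoxy member.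

Now I go to the transition states. The charges are IAO charges and the bond orders are of Wiberg's kind, in the IAO basis, at B3LYP-D3(BJ)/def2-SVP. The changed group stands on C4. The bond to ask about is C3-C4, and its partner is C2-C9. I take one member at a time. C2-C9 at the transition state of the cyanomethyl member, 2.47 Å, and C3-C4, 2.49 Å, are about the same. C2-C9 and C3-C4 are about equally far along at the transition state of the cyanomethyl member. I turn to the other member. C2-C9 at the transition state of the trifluoromethoxy member, 2.44 Å, and C3-C4, 2.47 Å, are about the same. C2-C9 and C3-C4 are about equally far along at the transition state of the trifluoromethoxy member.

Now I compare the two directly. The two members are about the same in the C2-C9 distance, the C3-C4 distance, the charge on C2, the charge on C3 and the charge on C9, all at the transition state. Where on the path do they stand? The transition state is early in both members. One reacting atom remains, the one that carries the group. The charge on C4 at the transition state of the cyanomethyl member, -0.18 e, is more negative than that at the transition state of the trifluoromethoxy member, -0.03 e.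

Where does the step end? The reaction energy in electronic energy between the separate, relaxed molecules of the two sides at ωB97M-V/def2-TZVP//B3LYP-D3(BJ)/def2-SVP in the gas phase for the trifluoromethoxy member, -70.8 kcal/mol, and that for the cyanomethyl member, -71.5 kcal/mol, are about the same. I take one more look, now with the method that made the geometries. The barrier in electronic energy above the separated molecules at B3LYP-D3(BJ)/def2-SVP in the gas phase for the cyanomethyl member, -3.0 kcal/mol, is lower than that for the trifluoromethoxy member, -0.8 kcal/mol.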